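`C=C[C:4]([CH:7]=[CH2:9])=[O:3].C1C[CH:2]=[CH:8]1`

I start with the ring in which the bonds change. At the saddle point the reacting atoms form a ring of six: O3, C4, C7, C9, C8, C2. The approach is exo.

Now the partners. One is `C=C[C:4]([CH:7]=[CH2:9])=[O:3]`, a ketone with a vinyl group on each side of the carbonyl carbon C4. Only one vinyl arm takes part, the one made of C7 and C9. The other arm stays as it is. The second partner is `C1C[CH:2]=[CH:8]1`, a four-membered carbocycle with one double bond.

I go round the atoms. C9-C8 forms. O3-C2 forms. That makes two new bonds, one between carbons and one from oxygen to carbon. C9-C7 drops to a single bond. C4-O3 drops to a single bond. C8-C2 drops to a single bond. C7-C4 rises to a double bond. The product is `C=C[C:4]1=[CH:7][CH2:9][C@H:8]2CC[C@H:2]2[O:3]1`. The four-membered carbocycle is kept, and it shares its C8-C2 edge with the new oxygen-containing ring.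

The bookkeeping is done. What does it cost to reach the saddle point? And what number does each level of theory attach to that cost? I need a convention before any energy: what follows is electronic energy at B3LYP-D3(BJ)/def2-SVP in the gas phase wherever nothing else is named, with each barrier counted from the separated molecules.

I take the geometry's own level as my starting value. The saddle point and the minima on both sides were optimised there, and the calculation finds a barrier in electronic energy above the separated molecules at B3LYP-D3(BJ)/def2-SVP in the gas phase that comes to 12.9 kcal/mol. For the whole step I note a reaction energy in electronic energy between the separate, relaxed molecules of the two sides at B3LYP-D3(BJ)/def2-SVP in the gas phase that comes to -38.9 kcal/mol.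

Next I keep those structures and take another level as a single point. It yields a barrier in electronic energy above the separated molecules at M06-2X/6-311+G(d,p)//B3LYP-D3(BJ)/def2-SVP in the gas phase that comes to 17.8 kcal/mol. As for the shift, in electronic energy in the gas phase, the change from B3LYP-D3(BJ)/def2-SVP to M06-2X/6-311+G(d,p)//B3LYP-D3(BJ)/def2-SVP raises the barrier, counted from the separated molecules, by 4.9 kcal/mol. The step as a whole comes with a reaction energy in electronic energy between the separate, relaxed molecules of the two sides at M06-2X/6-311+G(d,p)//B3LYP-D3(BJ)/def2-SVP in the gas phase that comes to -38.2 kcal/mol.

One level remains, again as a single point. Here I find a barrier in electronic energy above the separated molecules at ωB97X-D/6-311+G(d,p)//B3LYP-D3(BJ)/def2-SVP in the gas phase that comes to 19.2 kcal/mol. The step itself has a reaction energy in electronic energy between the separate, relaxed molecules of the two sides at ωB97X-D/6-311+G(d,p)//B3LYP-D3(BJ)/def2-SVP in the gas phase that comes to -36.9 kcal/mol. Set against the starting value, in electronic energy in the gas phase, the change from B3LYP-D3(BJ)/def2-SVP to ωB97X-D/6-311+G(d,p)//B3LYP-D3(BJ)/def2-SVP raises the barrier, counted from the separated molecules, by 6.3 kcal/mol.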